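`C[N:7]=[C:8]=NC1CCC1.C[C:2](=[O:1])[OH:3]`

On the left of the drawing, the central carbon C8 of the carbodiimide `C[N:7]=[C:8]=NC1CCC1` stands between two nitrogens: N7 carries a methyl group, and the other nitrogen carries a cyclobutyl group. The partner, the carboxylic acid `C[C:2](=[O:1])[OH:3]`, has a methyl group on its carbon C2, a double bond from C2 to O1 and a single bond from C2 to O3, and O3 bears the hydrogen H3. As drawn, the step is `C[N:7]=[C:8]=NC1CCC1.C[C:2](=[O:1])[OH:3]>>C[NH:7]/[C:8](=N/C1CCC1)[O:1][C:2](C)=[O:3]`. As drawn, from left to right, this step is an addition of a carboxylic acid to a carbodiimide over a ring of six, giving the O-acylisourea. Two separate molecules stand on the left and one on the right. The new bonds on the product side are C8-O1 and N7-H3, and O3-H3 is gone: H3 passes from O3 to N7. The oxygen bound to C8 is O1, the carbonyl oxygen of the acid, and O3 is the carbonyl oxygen of the product. N7-C8 drops to a single bond. O1-C2 drops to a single bond. C2-O3 rises to a double bond. In the product, C8 has single bonds to N7 and O1 and a double bond to the nitrogen with the cyclobutyl group. N7 carries its methyl group, the former H3 and C8, and O1 links C8 to C2, which bears the methyl group and O3. One set of geometries, optimised at B3LYP-D3(BJ)/def2-SVP, serves both levels; reaction energies are differences between the separate, relaxed molecules of the two sides; electronic energies in the gas phase are used throughout. This step's reaction energy is -17.6 kcal/mol at M06-2X/def2-TZVP and -18.8 kcal/mol at ωB97M-V/def2-TZVP: the reaction energy shifts by -1.2 kcal/mol. Among the 49 steps counted for this class, the median shift is -1.0 kcal/mol and eight of ten fall between -1.3 kcal/mol and -0.8 kcal/mol; among those counted, this step lies inside that span. On a further step of the class, the class's rule gives its reaction energy at ωB97M-V/def2-TZVP as the one at M06-2X/def2-TZVP less 1.0 kcal/mol, with a margin of 0.3 kcal/mol, that span's farthest reach from its median; it is the shift's spread that the margin measures: how near either level comes to the true value is another matter. Applied to this step, the rule turns -17.6 kcal/mol into -18.6 kcal/mol (less 1.0 kcal/mol); at ωB97M-V/def2-TZVP the calculation gives -18.8 kcal/mol; 0.2 kcal/mol apart, inside the margin.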